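`CS[C:7]1=[CH:5][C@H:1]2[CH:10]=[CH:11][C@:9]1(C)[C:6](=O)[O:2]2>>CS[c:7]1[c:9](C)[cH:11][cH:10][cH:1][cH:5]1.O=[C:6]=[O:2]`

`C[C@@:9]12[CH:11]=[CH:10][C@@H:1]([O:2][C:6]1=O)[CH:5]=[C:7]2C(F)(F)F>>C[c:9]1[cH:11][cH:10][cH:1][cH:5][c:7]1C(F)(F)F.O=[C:6]=[O:2]`

The pair shown is made of two reactions of a single class: from left to right as drawn, a retro-Diels-Alder loss of carbon dioxide from the bicyclic adduct of a 2-pyrone and an alkyne each time.

The single change between the two structures is the group on C7: the methylthio member carries a methylthio group there, the trifluoromethyl member a trifluoromethyl group. On the left-hand side of each reaction stands one bicyclic molecule, in which the bridgehead atoms C1 and C9 are joined by three bridges: C5 and C7 with a double bond between them, C10 and C11 with a double bond between them, and C6 and O2, with C6 the carbonyl carbon. On the right-hand side stand two molecules, a substituted benzene ring and carbon dioxide. Two bonds are gone in both members, C9-C6 and C1-O2. The atoms C6 and O2 make up the carbon dioxide, and O2-C6 rises to a double bond. The other six atoms, C1, C5, C7, C9, C11 and C10, make up the benzene ring: C9-C11, C9-C7, C10-C1 and C1-C5 gain double-bond character, and C7-C5 and C11-C10, drawn double on the left, become ring bonds. On both sides the changed group stands on C7. That atom is an end of C9-C7 and C7-C5, and it lies next to C9, an end of the broken bond C9-C6.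

Two reaction energies within 1.0 kcal/mol of each other are too close to call; otherwise the more negative one is named as the lower; only the kind of energy changes; level and medium stay B3LYP-D3(BJ)/def2-SVP and the gas phase; right-hand side less left-hand side, taken between the separate, relaxed molecules of the two sides: that is either member's reaction energy; reactants and products keep the structures optimised at B3LYP-D3(BJ)/def2-SVP, where their harmonic frequencies are computed as well; the conditions behind a free energy are an ideal gas at 1 atm for each molecule, and 298.15 K; where one molecule becomes two, vibration is traded for the free motion of a further molecule, and the entropy so gained puts the reaction energy in free energy below the electronic one.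

The reaction energies in electronic energy are -45.5 kcal/mol (the methylthio member) and -48.6 kcal/mol (the trifluoromethyl member): a difference of 3.1 kcal/mol, and the trifluoromethyl member lies lower.

The methylthio member has a reaction energy of -59.3 kcal/mol in free energy, the trifluoromethyl member one of -62.6 kcal/mol: a difference of 3.3 kcal/mol, and the trifluoromethyl member lies lower.

Subtracting the methylthio member's reaction energy from the trifluoromethyl member's gives the energy of a formal exchange: the trifluoromethyl member's reaction forwards, the methylthio member's backwards.

As the kind of energy changes, the methylthio member's reaction energy shifts by -13.8 kcal/mol, the trifluoromethyl member's by -14.0 kcal/mol; the difference was -3.1 kcal/mol and becomes -3.3 kcal/mol: a change of 0.2 kcal/mol.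

Within the class (326 counted pairs from 245 reactions), the median shift of a reaction energy is 13.4 kcal/mol in size, the median change of a difference 0.4 kcal/mol; eight in ten differences change by 0.8 kcal/mol or less; a lower member is named in electronic energy in 247 pairs; in free energy that member stays lower in 213, gives way in none, and the call is too close in 34; that count includes this pair.

In the case of one more pair from this class, carry the difference in electronic energy over unchanged; eight times out of ten the difference in free energy lies within 0.8 kcal/mol of that; the ranking is kept in 213 of 247 ranked pairs; the 0.4 kcal/mol of a difference compares with 13.4 kcal/mol for a reaction energy on its own: at least double; whether the harmonic treatment is right in itself, these counts do not say.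

This pair's own difference changes by 0.2 kcal/mol between the two settings, within the rule's 0.8 kcal/mol; the ranking is the same both times: the trifluoromethyl member lies lower in electronic energy and in free energy.

How often such an estimate holds was counted on some computed cases of the class; for further cases it may hold less often.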